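Take the two molecules as drawn: `C1CC1[N+:7](=[CH2:3])[O-:4]` and `C[C:1]#[C:9]c1cccc(F)c1`. In the molecule with the nitrogen, N7 carries a cyclopropyl ring and a formal positive charge. O4 sits on N7 with a formal negative charge, and C3 is a bare methylene end, joined to N7 by a double bond. The other molecule has a triple bond between C1 and C9. C1 bears a methyl group, and C9 bears a phenyl ring with a fluorine on it.

O4 and C3 are the two ends that have to reach the triple bond, and either carbon of that bond can take either end. So there is a fork. Path 1 runs `C1CC1[N+:7](=[CH2:3])[O-:4].C[C:1]#[C:9]c1cccc(F)c1>>C[C:1]1=[C:9](c2cccc(F)c2)[O:4][N:7](C2CC2)[CH2:3]1`: C3-C1 forms and O4-C9 forms, and oxygen lands on the carbon with the aryl ring. Path 2 runs `C1CC1[N+:7](=[CH2:3])[O-:4].C[C:1]#[C:9]c1cccc(F)c1>>C[C:1]1=[C:9](c2cccc(F)c2)[CH2:3][N:7](C2CC2)[O:4]1`: C3-C9 forms and O4-C1 forms, and oxygen lands on the carbon with the methyl group.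

Each way, two bonds form and the drawing changes in the same places. C3-N7 drops to a single bond, and C1-C9 drops to a double bond. The products are `C[C:1]1=[C:9](c2cccc(F)c2)[O:4][N:7](C2CC2)[CH2:3]1` and `C[C:1]1=[C:9](c2cccc(F)c2)[CH2:3][N:7](C2CC2)[O:4]1`, and each holds a five-membered ring of C3, N7, O4, C1 and C9.

Three questions are open. What do the two new bonds look like at each saddle point? How high is each barrier? And what sets the two saddle points apart?

Begin with path 1, where the five reacting atoms form a ring at the saddle point. The optimised structure has 2.07 Å for C3-C1 and 2.28 Å for O4-C9 at the transition state of path 1. To follow the bonds beyond their lengths, note that the bond orders are of Wiberg's kind, in the IAO basis, at B3LYP-D3(BJ)/def2-SVP. On that measure, C3-C1 has made 40% of its change in bond order at the transition state of path 1, and O4-C9 has made 23% of its change in bond order.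

Path 2 also closes a ring of five atoms at its saddle point, and there the calculation finds 2.18 Å for C3-C9 and 2.06 Å for O4-C1 at the transition state of path 2. Its two new bonds read as follows in the same terms: C3-C9 has made 34% of its change in bond order, and O4-C1 has made 32% of its change in bond order.

Now the heights of the two barriers. For these, what follows is electronic energy at ωB97M-V/def2-TZVP on geometries from B3LYP-D3(BJ)/def2-SVP in the gas phase, with each barrier counted from the separated molecules, wherever nothing else is named. Both paths start from the same pair of molecules, and from path 2 to path 1 the barrier in electronic energy above the separated molecules at ωB97M-V/def2-TZVP//B3LYP-D3(BJ)/def2-SVP in the gas phase goes up by 1.4 kcal/mol, from 13.8 kcal/mol to 15.2 kcal/mol.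

Which path does this single gap name? Path 2 is favoured over path 1, of the paths computed. That verdict stands at ωB97M-V/def2-TZVP, and the levels tried split on it: only some of them name the same path.

What sets the saddle points apart? Look at the balance between the new bonds in each ring: at the transition state of path 1, O4-C9 is less advanced than C3-C1, while at the transition state of path 2, C3-C9 and O4-C1 are about equally far along.

Where do the saddle points stand on the way from the separate molecules to the ring? In the calculation, the transition state is early in both paths.

And how do the two products compare? Here the reaction energy in electronic energy between the separate, relaxed molecules of the two sides at ωB97M-V/def2-TZVP//B3LYP-D3(BJ)/def2-SVP in the gas phase on path 1, -49.1 kcal/mol, is higher than that on path 2, -51.5 kcal/mol.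

One comparison remains, at the level of the geometries: the barrier in electronic energy above the separated molecules at B3LYP-D3(BJ)/def2-SVP in the gas phase on path 2, 9.9 kcal/mol, and that on path 1, 9.6 kcal/mol, are about the same.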